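`COC(=O)c1ccc([CH2:8][CH2:7][O:4][CH:6]=[O:9])cc1`

Two formate esters differ in one group, and that group sits on C8. The ester `COC(=O)c1ccc([CH2:8][CH2:7][O:4][CH:6]=[O:9])cc1` carries a 4-(methoxycarbonyl)phenyl group there, and the ester `[O:9]=[CH:6][O:4][CH2:7][CH2:8]c1ncco1` carries an oxazol-2-yl group. In the six-membered ring of the aryl group, the carbon bound to C8 stands opposite the carbon that bears the ester group. In the five-membered oxazole ring, the carbon bound to C8 stands between the ring oxygen and the ring nitrogen. Apart from this group, the two esters share one chain: C8 bears H8 and is joined to C7, C7 holds the ester oxygen O4, and O4 is bonded to C6, whose carbonyl oxygen is O9.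

The reactions are drawn as `COC(=O)c1ccc([CH2:8][CH2:7][O:4][CH:6]=[O:9])cc1>>COC(=O)c1ccc([CH:8]=[CH2:7])cc1.[O:4]=[CH:6][OH:9]` and `c1coc([CH2:8][CH2:7][O:4][CH:6]=[O:9])n1>>[OH:9][CH:6]=[O:4].c1coc([CH:8]=[CH2:7])n1`. In the same step, H8-C8 and C7-O4 break and H8-O9 forms. C8-C7 and O4-C6 rise to double bonds, and C6-O9 drops to a single bond. The atoms H8, C8, C7, O4, C6 and O9 form a ring of six atoms at the transition state. The varied group therefore stands directly on an atom that loses a bond. What does exchanging it do to the barrier? Which lengths at the transition state differ between the members, and in which direction? Where does the step end?

For the energies, the level is ωB97M-V/def2-TZVP//B3LYP-D3(BJ)/def2-SVP in the gas phase and the energies are given in electronic energy, unless something else is named; a barrier is counted from the reactant at its lowest located minimum. Computed for this pair, going from the 4-(methoxycarbonyl)phenyl member to the oxazol-2-yl member lowers the barrier in electronic energy above the reactant at its lowest located minimum at ωB97M-V/def2-TZVP//B3LYP-D3(BJ)/def2-SVP in the gas phase by 1.7 kcal/mol, from 49.8 kcal/mol to 48.1 kcal/mol.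

The transition states are taken bond by bond, starting at C8, where the group stands. The bond to ask about there is H8-C8. In the optimised structures, H8-C8 at the transition state of the oxazol-2-yl member, 1.42 Å, is longer than that bond at the transition state of the 4-(methoxycarbonyl)phenyl member, 1.37 Å. The hydrogen leaving C8 goes to O9, and the bond it makes there is H8-O9. For this bond, H8-O9 at the transition state of the oxazol-2-yl member, 1.21 Å, is shorter than that bond at the transition state of the 4-(methoxycarbonyl)phenyl member, 1.25 Å. The remaining bond, C7-O4, is attached to the carbon next to C8. Here, C7-O4 at the transition state of the 4-(methoxycarbonyl)phenyl member, 1.90 Å, is longer than that bond at the transition state of the oxazol-2-yl member, 1.84 Å.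

How far has each bond changed? For this question, bond orders are Wiberg bond orders in the IAO basis, at B3LYP-D3(BJ)/def2-SVP. Within one member, the calculation relates two of the bonds: C7-O4 and H8-O9 are about equally far along at the transition state of the 4-(methoxycarbonyl)phenyl member. Across the pair, the two members are about the same in the mean share of their change in bond order that the three forming and breaking bonds have made and the synchronicity, all at the transition state, and the transition state is central in both members.

Both steps end in formic acid and an alkene bearing the varied group on C8. For these two end points, the reaction energy in electronic energy between the separate, relaxed molecules of the two sides at ωB97M-V/def2-TZVP//B3LYP-D3(BJ)/def2-SVP in the gas phase for the 4-(methoxycarbonyl)phenyl member, 16.2 kcal/mol, and that for the oxazol-2-yl member, 16.0 kcal/mol, are about the same. The barriers also stand side by side with the method of the geometries alone: the barrier in electronic energy above the reactant at its lowest located minimum at B3LYP-D3(BJ)/def2-SVP in the gas phase for the 4-(methoxycarbonyl)phenyl member, 45.1 kcal/mol, is higher than that for the oxazol-2-yl member, 44.0 kcal/mol.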